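In the reaction `[H]/N=C1/C(=C)[C@@:1]2(C)[CH-:8][N@@H+:4]12>>[H]/N=C1/C(=C)[C:1](C)=[CH:8][NH:4]1`, a methyl group sits on C1, and one hydrogen sits on each of C8 and N4. The bonds that change in this step: a carbon-nitrogen bond breaks and a carbon-carbon single bond becomes a double bond; the members of its class, steps that start from one molecule, drawn from a public data set and recomputed here, share this pattern. The class takes in which changing bonds share an atom and leaves out all else in a structure; in size the members go up to 10 non-hydrogen atoms. The reactant is a bicyclic molecule whose two rings share the N4-C1 bond. One is a three-membered ring of N4, C1 and C8. The other is a four-membered ring in which N4 and C1 are linked through two other carbons: the carbon of an imine group, bonded to N4, and a carbon that carries an exocyclic methylene group, bonded to C1. C1 has four single bonds, to the methyl carbon, the methylene-bearing carbon, C8 and N4. N4 also has four single bonds, to its hydrogen, the imine carbon, C1 and C8. The drawing places a formal positive charge on N4 and a formal negative charge on the adjacent C8, and the molecule as a whole is neutral. At the saddle point, the reacting atoms N4, C1 and C8 form a ring of three atoms. In the step, N4-C1 breaks and C1-C8 rises to a double bond. The product has one five-membered ring and no formal charges: C1 bears the methyl group and the new double bond to C8, C8 bears its hydrogen, and N4 is a neutral nitrogen with its hydrogen. Both barriers count from the minimum at the reactant end of the path, at B3LYP-D3(BJ)/def2-SVP, with geometries and harmonic frequencies of that level, as an ideal gas at 298.15 K and 1 atm; in this class one molecule passes through the saddle point. From electronic to Gibbs free energy a barrier adds three changes: zero-point energy, thermal enthalpy, and entropy times minus the temperature. In electronic energy the barrier is 5.1 kcal/mol, in free energy 4.1 kcal/mol: this step's correction comes to -1.0 kcal/mol. A lone molecule gives up neither its translation nor much of its rotation on the way up, so the entropy term stays small: -0.1 kcal/mol. 74 steps of the class are counted: their median correction is -1.0 kcal/mol, and four of five run from -1.6 kcal/mol to -0.5 kcal/mol; this step's correction lies inside that range. The rule to carry over: electronic barrier less 1.0 kcal/mol gives the barrier in free energy, within 0.6 kcal/mol for at least four in five counted steps. Here: 5.1 kcal/mol less 1.0 kcal/mol leaves 4.1 kcal/mol, against 4.1 kcal/mol computed: 0.0 kcal/mol apart, inside the margin.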